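The forecaster thought at once of a ring diene adding across an alkene, with both new bonds expected to be made in a single event. The starting materials are `Cl[C:7]1=[CH:9][CH:4]=[CH:1]C1` and `[CH2:2]=[CH:6]C(N)=O`, and the product is the bicyclic amide `NC(=O)[C@H:6]1[CH2:2][C@H:1]2[CH:4]=[CH:9][C@:7]1(Cl)C2`. As drawn, C7 carries the chlorine and C1 is the other end of the diene. On the alkene, C6 carries the amide group and C2 is the methylene end. C7-C6 forms and C1-C2 forms, so a new ring closes onto the five-membered ring that was already there.

The forecaster reasoned that the amide group would pull electron density away from the alkene and that C2 would be the end readier to accept it. It reasoned that the chlorine on C7 would leave the greater electron density at C1. The contact between C1 and C2 was therefore expected to be the shorter of the two at the saddle point. The forecaster thought that C7-C6 would stay longer, since both of its carbons carry a substituent and their orbitals should suit each other less. Both distances were expected to lie well away from a normal single bond. The forecaster inferred that the diene carbons would be only partly pyramidal and that the transition state would come early. For the height of the climb, the forecaster assumed that the electronic part would be small and that the cost of bringing two molecules together would add a good deal on top. It thought that the chlorine at the bonding end of the diene would add something more.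

Now to the optimised structures, and to names for the two molecules: partner A is `Cl[C:7]1=[CH:9][CH:4]=[CH:1]C1`, which bears C1, C4, C7 and C9, and partner B is `[CH2:2]=[CH:6]C(N)=O`, which bears C2 and C6. At the saddle point the reacting atoms form a ring of six, in the endo arrangement, with the diene s-cis. The bond between the two substituted carbons comes out as C7-C6 at 2.37 Å at the transition state. On that distance, the forecast of 2.42 Å for C7-C6 is 0.05 Å longer than the calculated value and counts as a hit. For the other new bond the geometry shows C1-C2 at 2.10 Å. The forecast of 2.20 Å for C1-C2 is 0.10 Å longer than the calculated value and counts as a hit. For scale, the finished product has C7-C6 at 1.57 Å at the product end of the path and C1-C2 at 1.56 Å.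

How far along is the bonding at that point? A word on terms is needed: by bond order is meant the Wiberg bond order in the IAO basis, by charge the IAO charge, at B3LYP-D3(BJ)/def2-SVP. By that count, C7-C6 has made 29% of its change in bond order at the transition state, and C1-C2 has made 45% of its change in bond order. Over both, the two forming bonds have made 37% of their change in bond order on average. As to where the saddle point sits, the blind forecast that the transition state would be early holds: this is an early transition state. The path itself was followed as well, and along the path the bonds change in one stage.

What does it cost to get there? The convention comes before any energy: unless something else is named, an energy here is a free energy (low modes after Grimme, 1 M) at B3LYP-D3(BJ)/def2-TZVP on geometries from B3LYP-D3(BJ)/def2-SVP in the gas phase, and a barrier is counted from the separated molecules. Splitting the electronic climb into its parts, the 17.0 kcal/mol of electronic energy to distort partner A, the 8.4 kcal/mol of electronic energy to distort partner B and the electronic interaction energy of -19.8 kcal/mol between them add up to the barrier of 5.6 kcal/mol in electronic energy above the separated molecules at B3LYP-D3(BJ)/def2-SVP in the gas phase. Between the two molecules, the electronic distortion energy of partner A at B3LYP-D3(BJ)/def2-SVP in the gas phase, 17.0 kcal/mol, is larger than that of partner B, 8.4 kcal/mol. The overall change from starting materials to product is a reaction energy of -6.1 kcal/mol in free energy (low modes after Grimme, 1 M) between the separate, relaxed molecules of the two sides at B3LYP-D3(BJ)/def2-TZVP//B3LYP-D3(BJ)/def2-SVP in the gas phase. The quantity a chemist asks for when judging whether the two will react is a barrier of 24.5 kcal/mol in free energy (low modes after Grimme, 1 M) above the separated molecules at B3LYP-D3(BJ)/def2-TZVP//B3LYP-D3(BJ)/def2-SVP in the gas phase. Set against that figure, the blind forecast of 26.0 kcal/mol for the barrier in free energy (low modes after Grimme, 1 M) above the separated molecules at B3LYP-D3(BJ)/def2-TZVP//B3LYP-D3(BJ)/def2-SVP in the gas phase lies 1.5 kcal/mol over the calculated value and counts as a hit. For steps of this kind the more reliable ωB97M-V/def2-TZVP puts the reaction energy about 10 kcal/mol lower than B3LYP-D3(BJ)/def2-TZVP does, which would make it about -16 kcal/mol in free energy for this step.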